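The question: for the step `N#Cc1cccc([N:6]=[N+:8]=[N-:9])c1.C[C:5]#[CH:1]>>C[c:5]1[n:9][n:8][n:6](-c2cccc(C#N)c2)[cH:1]1`, how high is the barrier, how long are the two forming bonds at the transition state, and where on the path does that transition state stand? A forecaster working blind sees the structures, the bonds that change and what is being asked. It sees no number of the calculation, neither an energy nor a length nor a charge. As drawn, from left to right, this step is a 1,3-dipolar cycloaddition of an azide to an alkyne. Partner A is `N#Cc1cccc([N:6]=[N+:8]=[N-:9])c1`, which bears N6, N8 and N9, and partner B is `[CH:1]#[C:5]C`, which bears C1 and C5. In partner A the aryl ring on N6 carries a cyano group meta to the azide, N9 is the terminal nitrogen and N8 stands between the two. In partner B, C1 bears the hydrogen and C5 bears the methyl group. Two bonds form, N6-C1 and N9-C5. The product as drawn, `Cc1cn(-c2cccc(C#N)c2)nn1`, has a five-membered ring.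

The forecaster reasoned that the cyano group would lower the orbital energies of the azide and activate it mildly. It thought that the gap between the orbitals of the two partners would stay large. It reasoned that the azide would give up part of its conjugation with the aryl ring as it bends. Those costs should show up in the barrier. For the lengths, the forecaster mistook N9 for the more nucleophilic end of the azide, which is in fact the substituted nitrogen, N6. It expected N9-C5 to be somewhat shorter than N6-C1 at the transition state for that reason. The forecaster pictured both forming bonds still long, with the azide already bent and the alkyne carbons pyramidalizing. It concluded that the transition state should be central, neither very like the reactants nor very like the product.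

Now the calculation. The setting, unless another is named: electronic energy, ωB97M-V/def2-TZVP//B3LYP-D3(BJ)/def2-SVP, the gas phase, with a barrier measured from the separated molecules. The orbitals of partner A come out as the HOMO of partner A at -7.0 eV at B3LYP-D3(BJ)/def2-SVP and the LUMO of partner A at -1.9 eV at B3LYP-D3(BJ)/def2-SVP. Partner B has the HOMO of partner B at -7.3 eV at B3LYP-D3(BJ)/def2-SVP and the LUMO of partner B at 1.3 eV at B3LYP-D3(BJ)/def2-SVP. Across the two partners, the gap from the HOMO of partner B to the LUMO of partner A at B3LYP-D3(BJ)/def2-SVP, 5.4 eV, is smaller than the gap from the HOMO of partner A to the LUMO of partner B at B3LYP-D3(BJ)/def2-SVP, 8.2 eV. The energy of the climb divides into distortion and interaction. In the calculation, the 19.8 kcal/mol of electronic energy to distort partner A, the 8.0 kcal/mol of electronic energy to distort partner B and the electronic interaction energy of -13.0 kcal/mol between them add up to the barrier of 14.8 kcal/mol in electronic energy above the separated molecules at B3LYP-D3(BJ)/def2-SVP in the gas phase. Of the two costs, the electronic distortion energy of partner B at B3LYP-D3(BJ)/def2-SVP in the gas phase, 8.0 kcal/mol, is smaller than that of partner A, 19.8 kcal/mol. The step itself comes out with a 20.7 kcal/mol barrier above the separated molecules, in electronic energy at ωB97M-V/def2-TZVP//B3LYP-D3(BJ)/def2-SVP in the gas phase. The blind forecast of 25.0 kcal/mol for the barrier in electronic energy above the separated molecules at ωB97M-V/def2-TZVP//B3LYP-D3(BJ)/def2-SVP in the gas phase turned out 4.3 kcal/mol too high. The step as a whole has a reaction energy of -70.7 kcal/mol between the separate, relaxed molecules of the two sides, in electronic energy at ωB97M-V/def2-TZVP//B3LYP-D3(BJ)/def2-SVP in the gas phase.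

Next, the geometry of the transition state. The optimised structure has N6-C1 measuring 2.23 Å at the transition state. The forecast of 2.30 Å for N6-C1 turned out 0.07 Å too long, which counts as a hit. On the other forming bond, the calculation shows N9-C5 measuring 2.13 Å. The forecast of 2.12 Å for N9-C5 turned out 0.01 Å too short, which counts as a hit. For scale, the calculation has N6-C1 measuring 1.37 Å at the product end of the path and N9-C5 measuring 1.37 Å.

How far have the bonds come at that point? By bond order is meant the Wiberg bond order in the IAO basis, by charge the IAO charge, at B3LYP-D3(BJ)/def2-SVP. The two new bonds show a bond order of 0.26 for N6-C1 at the transition state and a bond order of 0.31 for N9-C5. Inside the partners the same structure has a bond order of 2.11 for N8-N9 and a bond order of 2.52 for C1-C5. On charge, partner B has given up 0.07 e of charge at the transition state, and partner A has taken up 0.07 e of charge at the transition state. In terms of progress, N6-C1 has made 22% of its change in bond order at the transition state, and N9-C5 has made 24% of its change in bond order. N9-C5 and N6-C1 are about equally far along at the transition state, with a synchronicity of 0.95 at the transition state. The path runs in one stage. On average the two forming bonds stand at 23% of their change in bond order at the transition state. The blind forecast that the transition state would be central does not hold: the transition state is early.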